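Which bonds change in this amine oxide step, and how high is the climb?

Good question. Let us start with the drawing, which shows the whole step: `C[N+:3](C)([CH2:9][C:5](C1CC1)=[CH2:8])[O-:1]>>C[N:3](C)[O:1][CH2:8][C:5](C1CC1)=[CH2:9]`. On the left, N3 bears a positive formal charge and holds two methyl groups, O1 with its negative formal charge, and the methylene carbon C9. C9 is joined to C5. C5 carries the cyclopropyl group and is double-bonded to C8, a methylene end. So the oxygen sits on nitrogen, and the three carbons C9, C5 and C8 form a chain running out from N3. On the right, N3 is neutral and still holds its two methyl groups and O1. O1 now sits on C8, and C9 has become the methylene end.

As drawn, from left to right, this step is a [2,3]-Meisenheimer rearrangement of an allylic amine oxide.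

Put the two sides next to each other and the changes can be read off. C8-O1 forms. C9-N3 breaks. C5-C9 rises to a double bond, and C8-C5 drops to a single bond. The cyclopropyl group and the two methyl groups are the same on both sides. That is what the drawing can tell you; the heights and the timing need the calculation.

Two conventions come with those numbers, and you will need them throughout. Bond orders are Wiberg bond orders in the IAO basis and charges are IAO charges. Unless something else is named, an energy here is an electronic energy at B3LYP-D3(BJ)/def2-SVP in the gas phase and a barrier is counted from the minimum at the reactant end of the path.

Now walk along the path from the reactant end, keeping your eye on C8-O1 and C9-N3. Where does the transition state lie? 51% of the stretch of the path in which the bonds change lies before the transition state. Look at the gap between O1 and C8, and at C9-N3. 51% into the stretch of the path in which the bonds change, the electronic energy at B3LYP-D3(BJ)/def2-SVP in the gas phase stands at 9.2 kcal/mol above the minimum at the reactant end of the path; C8-O1 is 2.20 Å long (bond order 0.30), C9-N3 is 2.18 Å long (0.34).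

How high is the climb? It comes out as a barrier that comes to 9.2 kcal/mol in electronic energy above the minimum at the reactant end of the path at B3LYP-D3(BJ)/def2-SVP in the gas phase. Beside it stands a barrier that comes to 20.4 kcal/mol in electronic energy above the minimum at the reactant end of the path at ωB97M-V/def2-TZVP//B3LYP-D3(BJ)/def2-SVP in the gas phase.

Do C8-O1 and C9-N3 change together or one after the other? Along the path C9-N3 changes before C8-O1. C9-N3 reaches half of its change at 40% of the stretch of the path in which the bonds change, and C8-O1 reaches half of its change at 66% of that stretch. How far have these two bonds come at the transition state? Early or late is judged here by the bond orders: on average the two forming and breaking bonds have come 47% of their way at the transition state (early under 40%, late over 60%), which makes it central; the place on the way, in per cent of the stretch, is a second measure. And which of the two has come further there? At the transition state, C9-N3 is further along than C8-O1. Along the path the bonds change in one stage.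

Now stay with C8-O1 and C9-N3 to the close of that stretch. 100% into the stretch of the path in which the bonds change, the electronic energy at B3LYP-D3(BJ)/def2-SVP in the gas phase stands at 5.9 kcal/mol below the minimum at the reactant end of the path; C8-O1 is 1.49 Å long (bond order 0.89), C9-N3 is 2.58 Å long (0.04). The point at 100% of that stretch is not the path's end: its energy stands 13.9 kcal/mol above the minimum at the product end of the path. The step has a reaction energy that comes to -19.8 kcal/mol in electronic energy between the minima at the two ends of the path at B3LYP-D3(BJ)/def2-SVP in the gas phase.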